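`C[C@H:9]1[C:4](=[O:5])[CH2:6][CH:8]=[C:3]1c1ccccc1F>>C/[CH:9]=[C:3](\c1ccccc1F)[CH:8]=[CH2:6].[C-:4]#[O+:5]`

`C[C@@H:9]1[C:4](=[O:5])[CH2:6][CH:8]=[C:3]1C(=O)C(F)(F)F>>C/[CH:9]=[C:3](\C(=O)C(F)(F)F)[CH:8]=[CH2:6].[C-:4]#[O+:5]`

As drawn, from left to right, either reaction is a cheletropic loss of carbon monoxide from a cyclic ketone to a diene.

The ring and what happens to it stay the same in the 2-fluorophenyl member and the trifluoroacetyl member. Each starting molecule is a five-membered ring ketone with a methyl group on the ring and one double bond in the ring. C4 is the carbonyl carbon and carries O5. It is bonded to C9, which holds the methyl group and a hydrogen, and to C6, a methylene carbon. C6 is joined to C8, and a double bond joins C8 to C3, which closes the ring back to C9. Two bonds break, C9-C4 and C6-C4, and the drawing marks none as forming. C4 leaves with O5, and C4-O5 rises to a triple bond. In the remaining carbon chain, C9-C3 and C8-C6 rise to double bonds, and C3-C8 drops to a single bond. The one changed group sits on C3. The 2-fluorophenyl member has a benzene ring there, with fluorine on the carbon next to the point of attachment. The trifluoroacetyl member has a carbonyl carbon there, carrying a trifluoromethyl group. C3 stands next to C9, an end of the breaking bond C9-C4. Each member gives carbon monoxide and an open-chain diene running C9, C3, C8, C6, with the methyl group on C9 and the changed group on C3.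

Every barrier below is an electronic energy in the gas phase; two barriers that lie 1.0 kcal/mol or less apart count as too close to call; no structure is optimised anew for either level: the geometries are those of B3LYP-D3(BJ)/def2-SVP; the zero of both barriers is the reactant at its lowest located minimum.

For the 2-fluorophenyl member the barrier at M06-2X/def2-TZVP is 52.9 kcal/mol, for the trifluoroacetyl member it is 51.3 kcal/mol: the two lie 1.6 kcal/mol apart, and the trifluoroacetyl member has the lower barrier.

The 2-fluorophenyl member comes to a barrier of 55.1 kcal/mol at ωB97M-V/def2-TZVP, the trifluoroacetyl member to one of 54.0 kcal/mol, a gap of 1.1 kcal/mol with the trifluoroacetyl member as the lower.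

Going from M06-2X/def2-TZVP to ωB97M-V/def2-TZVP, the barrier of the 2-fluorophenyl member moves by +2.2 kcal/mol, that of the trifluoroacetyl member by +2.7 kcal/mol; the gap between the two, counted as the trifluoroacetyl member's barrier less the 2-fluorophenyl member's, changes from -1.6 kcal/mol to -1.1 kcal/mol, by 0.5 kcal/mol.

Taking the counted pairs of the class together, 320 pairs of 264 reactions, barriers move by 2.4 kcal/mol in the median, gaps by 0.2 kcal/mol, each taken without its sign; in eight of ten pairs the gap moves by 0.4 kcal/mol at most; the order that is called at M06-2X/def2-TZVP, in 144 pairs, stands at ωB97M-V/def2-TZVP in 123, is turned round in none and is too close to call in 21; the count holds this pair too.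

Should a further pair of this class come up, the gap at M06-2X/def2-TZVP stands for the gap at ωB97M-V/def2-TZVP, give or take 0.4 kcal/mol in eight cases of ten; against a gap's 0.2 kcal/mol, a barrier's own median move is 2.4 kcal/mol: twice as much or more; these numbers leave aside how near either level comes to the truth.

This pair's own move of the gap, 0.5 kcal/mol, lies beyond the 0.4 kcal/mol of eight in ten; the trifluoroacetyl member has the lower barrier at M06-2X/def2-TZVP and at ωB97M-V/def2-TZVP alike: the order holds.

How often such an estimate holds was counted on some computed cases of the class; for further cases it may hold less often.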